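The heavy atoms of the bonds to make and break all carry labels in `CC(C)O[CH:8]=[CH2:7].C[C:1](=[O:2])[O:6][OH:9]>>CC(C)O[C@H:8]1[CH2:7][O:9]1.C[C:1]([OH:2])=[O:6]`. The step drawn here, read from left to right, is an epoxidation of an alkene by a peracid (the Prilezhaev reaction).

New on the product side: C7-O9, C8-O9 and H9-O2. Gone: O9-H9 and O9-O6. Now the molecules, left side. `[CH2:7]=[CH:8]OC(C)C` is isopropyl vinyl ether: C8 is the vinyl carbon bearing the ether oxygen and one hydrogen, C7 is the methylene end, and a double bond joins them. `C[C:1](=[O:2])[O:6][OH:9]` is peracetic acid: C1 carries a methyl group, a double bond to O2 and a single bond to O6, and O6 is tied to O9, which bears H9. Right side: `CC(C)O[C@H:8]1[CH2:7][O:9]1` is the epoxide, and its ring is three-membered, two carbons and one oxygen. O9 is the ring oxygen, bonded to both C7 and C8, and C7-C8 drops to a single bond. C8 keeps its hydrogen and the isopropoxy group and is drawn as a stereocentre of one configuration. `C[C:1](=[O:6])[OH:2]` is acetic acid. H9 passes from O9 to O2, and O2 is now the hydroxyl oxygen: C1-O2 drops to a single bond, and O6-C1 rises to a double bond.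

By reaction energy is meant the difference between the separate, relaxed molecules of the two sides; the comparison is of electronic energies in the gas phase; both levels are run on one set of geometries, from B3LYP-D3(BJ)/def2-SVP. At M06-2X/def2-TZVP this step's reaction energy is -53.1 kcal/mol; at ωB97M-V/def2-TZVP it is -50.2 kcal/mol; that is a shift of +2.9 kcal/mol. Within the class, over 503 counted steps, the median shift is +3.1 kcal/mol and eight of ten fall between +2.5 kcal/mol and +3.8 kcal/mol; this step is among those counted and lies inside that span. For a further step in this class, the estimate of the reaction energy at ωB97M-V/def2-TZVP is the value at M06-2X/def2-TZVP plus 3.1 kcal/mol, give or take 0.7 kcal/mol (how far the span above reaches from its median); the margin tells how well the one level can stand in for the other in this class, not how accurate either is. Worked on this step, -53.1 kcal/mol plus 3.1 kcal/mol makes -50.0 kcal/mol, where ωB97M-V/def2-TZVP gives -50.2 kcal/mol, a gap of 0.2 kcal/mol, inside the margin.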